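I start from the drawing: `CCC[C:1]#[N+:5][S-:9].COC[CH:4]=[CH2:6]>>CCC[C:1]1=[N:5][S:9][CH2:6][C@@H:4]1COC`. A propyl chain sits on C1. C1 is joined to N5, and N5 carries S9. N5 bears a formal plus charge and S9 a formal minus charge. On the other molecule, a methoxymethyl group sits on C4, and C6 is a bare methylene end.

I commit to the bonds now. C1-C4 forms. S9-C6 forms. C4-C6 drops to a single bond. C1-N5 is drawn triple on the left and double on the right. The product holds a five-membered ring.

The step drawn here, read from left to right, is a 1,3-dipolar cycloaddition of a nitrile sulfide to an alkene.

How high should the barrier be? The forecaster reasoned that the dipole was high in energy and poorly stabilized. The forecaster thought that the propyl group would add little. The forecaster judged that the alkene would behave like a plain terminal olefin. This dipole should have a low barrier. And how much energy should the step release? The forecaster reasoned that the weak dipole would become a ring with a stable carbon-nitrogen double bond and two ordinary single bonds. That change should be strongly exothermic.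

I need a convention before I touch an energy. Unless something else is named, an energy here is an electronic energy at ωB97M-V/def2-TZVP on geometries from B3LYP-D3(BJ)/def2-SVP in the gas phase, and a barrier is counted from the separated molecules. The calculation gives a barrier in electronic energy above the separated molecules at ωB97M-V/def2-TZVP//B3LYP-D3(BJ)/def2-SVP in the gas phase that comes to 9.9 kcal/mol. The blind forecast of 12.0 kcal/mol for the barrier in electronic energy above the separated molecules at ωB97M-V/def2-TZVP//B3LYP-D3(BJ)/def2-SVP in the gas phase lies 2.1 kcal/mol over the calculated value.

Now I walk through the other kinds of energy, one at a time. Zero-point energy goes on next, and I write down a barrier in electronic energy with zero-point energy above the separated molecules at ωB97M-V/def2-TZVP//B3LYP-D3(BJ)/def2-SVP in the gas phase that comes to 11.0 kcal/mol. Enthalpy is my next stop, with a barrier in enthalpy above the separated molecules at ωB97M-V/def2-TZVP//B3LYP-D3(BJ)/def2-SVP in the gas phase that comes to 10.5 kcal/mol. Free energy comes after that, and I note a barrier in free energy (harmonic, 1 atm) above the separated molecules at ωB97M-V/def2-TZVP//B3LYP-D3(BJ)/def2-SVP in the gas phase that comes to 23.2 kcal/mol.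

Then the soft vibrations need attention. In the treatment of low modes after Grimme, each vibration's entropy lies between that of a harmonic oscillator and that of a free rotor, the softer the vibration the closer to the rotor, while zero-point energy and enthalpy stay harmonic. Under that treatment I record a barrier in free energy (low modes after Grimme, 1 atm) above the separated molecules at ωB97M-V/def2-TZVP//B3LYP-D3(BJ)/def2-SVP in the gas phase that comes to 24.2 kcal/mol.

I change the standard state next. The harmonic treatment then shows a barrier in free energy (harmonic, 1 M) above the separated molecules at ωB97M-V/def2-TZVP//B3LYP-D3(BJ)/def2-SVP in the gas phase that comes to 21.3 kcal/mol. The low-mode treatment shows a barrier in free energy (low modes after Grimme, 1 M) above the separated molecules at ωB97M-V/def2-TZVP//B3LYP-D3(BJ)/def2-SVP in the gas phase that comes to 22.3 kcal/mol.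

Where does the step lead? The path ends with a reaction energy of -34.4 kcal/mol in electronic energy between the minima at the two ends of the path at B3LYP-D3(BJ)/def2-SVP in the gas phase. The step has a reaction energy of -43.0 kcal/mol in electronic energy between the minima at the two ends of the path at ωB97M-V/def2-TZVP//B3LYP-D3(BJ)/def2-SVP in the gas phase. It also shows a reaction energy of -50.5 kcal/mol in electronic energy between the separate, relaxed molecules of the two sides at ωB97M-V/def2-TZVP//B3LYP-D3(BJ)/def2-SVP in the gas phase. The blind forecast of -45.0 kcal/mol for the reaction energy in electronic energy between the separate, relaxed molecules of the two sides at ωB97M-V/def2-TZVP//B3LYP-D3(BJ)/def2-SVP in the gas phase lies 5.5 kcal/mol over the calculated value.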